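Start with the drawing for the 4-bromophenyl member: `C[B:9](C)[O:2][C:7](c1ccc(Br)cc1)=[CH2:1].[CH2:5]=[O:3]>>C[B:9](C)[O:3][CH2:5][CH2:1][C:7](c1ccc(Br)cc1)=[O:2]`. C7 carries the 4-bromophenyl ring and the oxygen O2, O2 carries the boron B9 with its two methyl groups, and C7 is double-bonded to the methylene end C1. The other reactant is formaldehyde, `[CH2:5]=[O:3]`, with its carbon C5 and its oxygen O3. In the second member, `[CH2:1]=[C:7]([O:2][B:9](C)C)C(F)(F)F`, a trifluoromethyl group stands on C7 in place of the ring, and nothing else differs. As drawn, C1-C5 forms, B9-O3 forms and O2-B9 breaks, while C1-C7 drops to a single bond, O3-C5 drops to a single bond and C7-O2 rises to a double bond. So the group that varies stands on C7, next to C1, which takes a new bond, and next to O2, which gives up boron.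

The forecaster reasoned that the trifluoromethyl group would drain density from the carbon-carbon double bond and leave C1 a poor nucleophile. It argued that this group should also disfavour the partial positive charge developing at C7. The forecaster thought the 4-bromophenyl group only mildly withdrawing and conjugated with the double bond, and it inferred a more nucleophilic C1. The forecaster expected the 4-bromophenyl member to have the lower barrier, and it guessed a size for the gap.

Unless something else is named, an energy here is an electronic energy at ωB97M-V/def2-TZVP on geometries from B3LYP-D3(BJ)/def2-SVP in the gas phase, and a barrier is counted from the separated molecules. The blind forecast that the 4-bromophenyl member would have the lower barrier holds: the barrier in electronic energy above the separated molecules at ωB97M-V/def2-TZVP//B3LYP-D3(BJ)/def2-SVP in the gas phase for the trifluoromethyl member, 2.7 kcal/mol, is higher than that for the 4-bromophenyl member, 0.0 kcal/mol. On the size of the gap, the blind forecast of 3.0 kcal/mol for the gap by which the 4-bromophenyl member would lie below the other, both barriers taken in electronic energy above the separated molecules at ωB97M-V/def2-TZVP//B3LYP-D3(BJ)/def2-SVP in the gas phase, came out 0.3 kcal/mol too large, which counts as a hit. Going from the ring to the trifluoromethyl group on C7, the barrier in electronic energy above the separated molecules at ωB97M-V/def2-TZVP//B3LYP-D3(BJ)/def2-SVP in the gas phase of the trifluoromethyl member lies 2.7 kcal/mol above that of the 4-bromophenyl member.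

Now to the two transition states themselves. By bond order is meant the Wiberg bond order in the IAO basis, by charge the IAO charge, at B3LYP-D3(BJ)/def2-SVP. On where the saddle point lies along the path, the transition state is early in both members.

The group stands next to C1, and the bond to ask about now is C1-C5, the new bond. In the optimised structures, C1-C5 at the transition state of the 4-bromophenyl member, 2.74 Å, is longer than that bond at the transition state of the trifluoromethyl member, 2.33 Å. On the other side of the group stands O2, and the bond to look at there is O2-B9, the bond that breaks. At that contact, O2-B9 at the transition state of the trifluoromethyl member, 1.53 Å, is longer than that bond at the transition state of the 4-bromophenyl member, 1.47 Å. Boron also takes up O3, and B9-O3 is a new bond. For this contact, B9-O3 at the transition state of the 4-bromophenyl member, 1.71 Å, is longer than that bond at the transition state of the trifluoromethyl member, 1.60 Å.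

Each member's own bonds can then be set against one another. At the transition state of the 4-bromophenyl member, C1-C5 is less advanced than B9-O3. The calculation on the other member has two bonds level: O2-B9 and C1-C5 are about equally far along at the transition state of the trifluoromethyl member. B9-O3 is further along than C1-C5 at the transition state of the trifluoromethyl member. At the transition state of the trifluoromethyl member, O2-B9 is less advanced than B9-O3.

The charges on the atoms around the ring of reacting atoms come next. On the oxygen that gives up boron, the charge on O2 at the transition state of the 4-bromophenyl member, -0.38 e, is more negative than that at the transition state of the trifluoromethyl member, -0.33 e. On the oxygen that arrives from formaldehyde, the charge on O3 at the transition state of the trifluoromethyl member, -0.28 e, is more negative than that at the transition state of the 4-bromophenyl member, -0.24 e. At the boron between the two oxygens, the charge on B9 at the transition state of the 4-bromophenyl member, 0.36 e, and that at the transition state of the trifluoromethyl member, 0.35 e, are about the same. On the carbon that receives C1, the charge on C5 at the transition state of the trifluoromethyl member, 0.11 e, is more negative than that at the transition state of the 4-bromophenyl member, 0.14 e.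

At the end of the step stand the products, `CB(C)OCCC(=O)c1ccc(Br)cc1` for the 4-bromophenyl member and `CB(C)OCCC(=O)C(F)(F)F` for the trifluoromethyl member. The reaction energy in electronic energy between the separate, relaxed molecules of the two sides at ωB97M-V/def2-TZVP//B3LYP-D3(BJ)/def2-SVP in the gas phase for the trifluoromethyl member, -30.8 kcal/mol, is higher than that for the 4-bromophenyl member, -35.0 kcal/mol.

And the B9-O3 distance at the transition state, how does it go with the barrier?

In this pair the lower barrier in electronic energy above the separated molecules at ωB97M-V/def2-TZVP//B3LYP-D3(BJ)/def2-SVP in the gas phase goes with the longer B9-O3 distance at the transition state.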